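Bonds to keep track of in `C[C:9](C)=[N+:7](C(F)F)[BH3-:8]>>C[CH:9](C)[N:7](C(F)F)[BH2:8]`: H8-C9 forms and B8-H8 breaks, with H8 moving from boron over to the imine carbon. The reactant is a borane bound through its boron to the nitrogen of an imine of acetone. N7 is joined to three neighbours as drawn: C9 by a double bond, B8 by a single bond, and the carbon of a difluoromethyl group, which holds two fluorines and one hydrogen. The formal charges are plus on N7 and minus on B8. C9 carries two methyl groups besides N7. B8 carries H8 and two further hydrogens. C9-N7 drops to a single bond in the same step. In the product, which has no formal charges, C9 now bears the former H8, making an isopropyl group on N7, and B8 is down to two hydrogens and three bonds. We have computed 57 reactions of this reaction's class ourselves and counted them into a card (the numbers of one class's reactions, counted together); as drawn, each of them is a hydride shift from boron to carbon in the Lewis adduct of a borane and an imine; these reactions all start from the adduct of borane, dimethylborane, or another borane with a hydrogen on boron, and the N-methylimine of cyclobutanone, an imine of formaldehyde, an imine of acetone, or an N-methyl ketimine with two identical carbon groups on the imine carbon, and have their barrier counted from that adduct, not from the free reactants. Electronic energies throughout, at ωB97M-V/def2-TZVP//B3LYP-D3(BJ)/def2-SVP in the gas phase; barriers are measured from the minimum at the reactant end of the path. On the card the middle eight tenths of the barriers run from 20.9 kcal/mol to 28.8 kcal/mol, around a median of 25.1 kcal/mol. With each member left out in turn, the median of the others misses its barrier by 2.6 kcal/mol on the mean and comes within two kcal/mol for 49% of them. Without this reaction in the count the card's median, its estimate, is 25.1 kcal/mol. 21.7 kcal/mol is the barrier from this reaction's own calculation. Of the card's barriers eight in ten fill a range, and this one lies inside it. The estimate stands 3.4 kcal/mol too high, which is larger than the 2.6 kcal/mol that the card errs by on the mean. At the saddle point, the card has H8-C9 between 1.88 Å and 1.99 Å in eight of ten reactions and estimates 1.92 Å; calculated: 1.98 Å; the card has B8-H8 between 1.25 Å and 1.27 Å in eight of ten reactions and estimates 1.26 Å; calculated: 1.26 Å.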